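What does it cost to make the one new carbon-carbon bond in this step, and where does the step finish? Begin with the reaction as drawn: `O(C[CH:2]=[CH2:7])c1c(C)cc(S(=O)(Nc2cnccn2)=O)c([c:1]1)C(C)C>>O=S(=O)(c1c([c:1]2[C@@H:2]([CH2:7])COc2c(c1)C)C(C)C)Nc1nccnc1`. What happens here is an attack of an aryl radical on an allyl group that closes a five-membered ring.

Start with the atoms. C1 is the ring carbon with the open valence, and it carries no hydrogen. One neighbour of C1 bears the isopropyl group; the other bears the oxygen that holds the allyl group. Read that chain outward from the oxygen: you meet a methylene carbon, then C2, then C7, with C2 and C7 joined by a double bond.

What has to change? C2-C1 forms. C7-C2 falls to a single bond. The product carries a new ring of five atoms, the oxygen among them. C7 stands outside that ring, with the open valence.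

Now look at the saddle point. How close are C2 and C1 there, and how much has C7-C2 stretched? The computed structure has C2-C1 of length 2.30 Å at the transition state, beside C7-C2 at 1.35 Å at the saddle point. Set that against the two sides of the step: the computation returns C7-C2 of length 1.32 Å at the path's start and C7-C2 measuring 1.49 Å at the product end. The new bond itself shows C2-C1 of length 1.53 Å in the path's last minimum.

A word on the energies: barriers start from the minimum on the reactant side, in gas-phase free energy (low modes after Grimme, at 298 K and 1 atm). Behind coordinates and energies stands a neural network potential, OrbMol v2.

So how high is the climb? You get a barrier of 4.8 kcal/mol. And where does the step finish? It comes out with a -28.2 kcal/mol reaction energy from the first minimum to the last. One starting conformer underlies the barrier. The potential mimics ωB97M-V/def2-TZVPD.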